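`CC(=O)[C@H:3]([CH2:4]C(F)(F)F)[O:9][CH:1]=[O:8]>>CC(=O)/[CH:3]=[CH:4]/C(F)(F)F.[O:9]=[CH:1][OH:8]`

`CC(=O)[C@H:3]([CH2:4]c1ccccc1)[O:9][CH:1]=[O:8]>>CC(=O)/[CH:3]=[CH:4]/c1ccccc1.[O:9]=[CH:1][OH:8]`

The pair shown is made of two reactions of a single class: each time, from left to right as drawn, an ester pyrolysis (syn elimination of an acid from a carboxylic or carbonic ester).

The trifluoromethyl member and the phenyl member share the same named atoms and the same bond changes, and in each C3 carries the acetyl group. The left-hand side of each reaction is one molecule, an ester of formic acid: C3 is bonded to O9, O9 to C1, C1 is double-bonded to O8, and C4, the neighbour of C3, carries H4. The right-hand side of each is two molecules: an unsaturated ketone that holds C3 and C4, and formic acid that holds C1, O8, O9 and H4. H4-O8 forms, H4-C4 breaks and C3-O9 breaks. C4-C3 rises to a double bond, O9-C1 rises to a double bond, and C1-O8 drops to a single bond. The one group that differs stands on C4: a trifluoromethyl group in the trifluoromethyl member, a phenyl group in the phenyl member. On the left-hand side this group stands on an atom whose bonds change, with C3 next to that atom and O9 further off. On the right-hand side it stands on the same atom, now one end of the new double bond in the unsaturated ketone; formic acid holds no part of it.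

Lower means more negative or less positive, and a lower member is named only where the two differ by more than 1.0 kcal/mol; only the level changes; the reaction energies stay electronic and in the gas phase; reactants and products keep the structures optimised at B3LYP-D3(BJ)/def2-SVP, at whichever level their energy is computed; either member's reaction energy is a difference between the separate, relaxed molecules of the two sides: right-hand side less left-hand side. At B3LYP/def2-SVP, 16.2 kcal/mol is computed as the reaction energy of the trifluoromethyl member, 6.9 kcal/mol as that of the phenyl member; the phenyl member's reaction energy is the lower of the two, by 9.3 kcal/mol. The trifluoromethyl member has a reaction energy of 21.3 kcal/mol at B3LYP-D3(BJ)/def2-SVP, the phenyl member one of 13.8 kcal/mol: the phenyl member is lower in reaction energy by 7.5 kcal/mol. The phenyl member's reaction energy less the trifluoromethyl member's equals the energy of an exchange on paper, in which the phenyl member's reaction runs forwards and the trifluoromethyl member's backwards. As the level changes, the trifluoromethyl member's reaction energy shifts by +5.1 kcal/mol, the phenyl member's by +6.9 kcal/mol; with its sign, the difference is -9.3 kcal/mol before and -7.5 kcal/mol after the change, 1.8 kcal/mol apart. For this class the count runs over 204 pairs, which draw on 220 reactions: the median sizes are 4.7 kcal/mol for the shift of a reaction energy and 0.4 kcal/mol for the change of a difference; in eight pairs out of ten the change stays at 1.3 kcal/mol or less; a lower member can be named at B3LYP/def2-SVP in 129 pairs: at B3LYP-D3(BJ)/def2-SVP the same member is lower in 117, the other in none, and the call is too close in 12; the pairs counted for the class include this pair. In the case of one more pair from this class, no correction is applied: the difference at B3LYP/def2-SVP is taken over at B3LYP-D3(BJ)/def2-SVP, and eight times out of ten that misses by 1.3 kcal/mol or less; the ranking is kept in 117 of 129 ranked pairs; a difference changes by 0.4 kcal/mol in the median, a reaction energy on its own shifts by 4.7 kcal/mol: at least twice as much; whether either level is right in itself, these counts do not say. In this pair the difference changes by 1.8 kcal/mol, outside the rule's 1.3 kcal/mol; the phenyl member stays the lower member, at B3LYP/def2-SVP and at B3LYP-D3(BJ)/def2-SVP.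

How often such an estimate holds was counted on some computed cases of the class; for further cases it may hold less often.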